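Bonds to make and break in `O=[C:8]([CH:1]=[N+:7]=[N-:4])[CH2:5]Oc1ccccc1>>[N:4]#[N:7].O=[C:8]=[CH:1][CH2:5]Oc1ccccc1`: C5-C1 forms, C5-C8 breaks, C1-N7 breaks. In the same step C8-C1, drawn single in the reactant, rises to a double bond, and N7-N4, drawn double, rises to a triple bond.

One molecule goes in, `[N-:4]=[N+:7]=[CH:1][C:8](=O)[CH2:5]Oc1ccccc1`, and nothing else appears on the left of the equation. Reading it from the middle: C8 is the carbonyl carbon, with its oxygen doubly bonded and two carbon neighbours. One neighbour is C1, a carbon with a single hydrogen that carries the diazo unit, with N7 as the central nitrogen and N4 as the terminal one. The formal charges are positive on N7 and negative on N4. The other neighbour is C5, a methylene carbon bearing a phenoxy group. The phenyl ring of that group has six carbons and no substituent apart from the ether oxygen, and none of its bonds appears among the changes.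

Two molecules come out. N4 and N7 depart as dinitrogen, `N#N`, and they take no other atom with them. All the remaining atoms stay in one molecule, the ketene `O=[C:8]=[CH:1][CH2:5]Oc1ccccc1`. The carbonyl oxygen stays on C8, which is the central carbon of the ketene and bears no hydrogen. C1 keeps its hydrogen and is the other end of the ketene unit. C5 keeps both of its hydrogens and the phenoxy group. The chain between the phenoxy oxygen and the carbonyl carbon holds C5 alone in the reactant; in the ketene it holds C5 and C1.

For this reaction's class there is a card, counted over 56 reactions that we computed ourselves; as drawn, each is a Wolff rearrangement, and each has a path that joins its two ends; all of them start from a diazoketone in which a primary carbon shifts (Wolff). The level is ωB97M-V/def2-TZVP//B3LYP-D3(BJ)/def2-SVP in the gas phase, the energies are electronic, and a barrier counts from the minimum at the reactant end of the path. The card's barriers have a median of 34.0 kcal/mol; eight of ten lie between 33.0 kcal/mol and 36.1 kcal/mol. How far such an estimate carries, the members show: left out in turn and given the median of the others, they are missed by 1.0 kcal/mol on the mean; for 88% of them the estimate lies within two kcal/mol. This reaction's own estimate, made without it, is 34.0 kcal/mol. Its calculated barrier is 39.7 kcal/mol. That lies over the upper end of the span of the card's middle eight tenths. The estimate is 5.7 kcal/mol too low; this miss is larger than the card's mean error, 1.0 kcal/mol. At the saddle point, C5-C1: between 2.20 Å and 2.24 Å in eight of ten of the card's reactions, 2.22 Å by the card's estimate, 2.23 Å in the calculation; C5-C8: between 1.59 Å and 1.64 Å in eight of ten of the card's reactions, 1.60 Å by the card's estimate, 1.64 Å in the calculation; C1-N7: between 2.11 Å and 2.23 Å in eight of ten of the card's reactions, 2.19 Å by the card's estimate, 2.11 Å in the calculation. By how far its bonds have changed, this is a central transition state.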